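Let's begin at the fork. You start from the same two molecules on either path: `O=[C:3]=[C:4](Cl)Cl` and `CC(C)([N+](=O)[O-])[C:8]#[CH:9]`. Read the labels with me. C3 is the carbonyl carbon, double-bonded to oxygen on one side and to C4 on the other, and C4 carries the two chlorines. C8 and C9 are the ends of the triple bond. C9 carries the hydrogen. C8 carries a carbon with two methyl groups and a nitro group on it. What differs between the paths? Only the pairing of these four carbons.

Take the substituted carbon to carbonyl carbon path, `O=[C:3]=[C:4](Cl)Cl.CC(C)([N+](=O)[O-])[C:8]#[CH:9]>>CC(C)([N+](=O)[O-])[C:8]1=[CH:9][C:4](Cl)(Cl)[C:3]1=O`. Here C3-C8 forms and C4-C9 forms. Now the unsubstituted carbon to carbonyl carbon path, `O=[C:3]=[C:4](Cl)Cl.CC(C)([N+](=O)[O-])[C:8]#[CH:9]>>CC(C)([N+](=O)[O-])[C:8]1=[CH:9][C:3](=O)[C:4]1(Cl)Cl`. Here C3-C9 forms and C4-C8 forms. Two bonds form on each path, and either way a four-membered ring closes. In both products C3-C4 drops to a single bond, and the triple bond ends as a double bond between C8 and C9. Look at where the groups land. In one ring the carbonyl carbon C3 stands next to C8, which bears the side chain, and the carbon with two chlorines stands next to C9. In the other ring those neighbours are swapped: C4 stands next to C8, and C3 next to C9.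

What do you want to know? Do the two new bonds of a path grow in step, or does one run ahead? How high is each barrier? Do the transition states differ in how charge sits on the atoms? The answers come from the calculation, and you need one convention for them: the charges are IAO charges and the bond orders are of Wiberg's kind, in the IAO basis, at B3LYP-D3(BJ)/def2-SVP.

Walk up the substituted carbon to carbonyl carbon path. What about the bond to the carbonyl carbon? C3-C8 stands at 45% of its change in bond order at the transition state of the substituted carbon to carbonyl carbon path. And its partner in the ring? C4-C9 stands at 10% of its change in bond order. Set the two side by side: at the transition state of the substituted carbon to carbonyl carbon path, C3-C8 is further along than C4-C9.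

Now ask the same questions of the other path. What about its bond to the carbonyl carbon? C3-C9 stands at 50% of its change in bond order at the transition state of the unsubstituted carbon to carbonyl carbon path. And its partner? C4-C8 stands at 10% of its change in bond order. Again, side by side: at the transition state of the unsubstituted carbon to carbonyl carbon path, C3-C9 is further along than C4-C8. Where do these saddle points stand along their paths? The transition state is early in both paths.

Now you need energies, and here is the convention: the setting, unless another is named: electronic energy, ωB97M-V/def2-TZVP//B3LYP-D3(BJ)/def2-SVP, the gas phase, with a barrier measured from the separated molecules. How high does each path reach? The barrier in electronic energy above the separated molecules at ωB97M-V/def2-TZVP//B3LYP-D3(BJ)/def2-SVP in the gas phase on the unsubstituted carbon to carbonyl carbon path, 17.4 kcal/mol, and that on the substituted carbon to carbonyl carbon path, 17.5 kcal/mol, are about the same. And the gap between them? The barrier in electronic energy above the separated molecules at ωB97M-V/def2-TZVP//B3LYP-D3(BJ)/def2-SVP in the gas phase of the substituted carbon to carbonyl carbon path and that of the unsubstituted carbon to carbonyl carbon path lie 0.1 kcal/mol apart, which counts as about the same. What is the verdict? The unsubstituted carbon to carbonyl carbon path and the substituted carbon to carbonyl carbon path lie too close to name a winner.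

Where, then, do the two transition states differ? Take the two carbons of `O=[C:3]=[C:4](Cl)Cl`: the two paths are about the same in the charge on C4 and the charge on C3, all at the transition state. Turn to the two carbons of the triple bond, C8 and then C9 in each case. The calculation has 0.01 e on C8 at the transition state of the substituted carbon to carbonyl carbon path beside -0.05 e on C9. Over on the other path you find 0.10 e on C8 at the transition state of the unsubstituted carbon to carbonyl carbon path beside -0.14 e on C9.

Now the products. The reaction energy in electronic energy between the separate, relaxed molecules of the two sides at ωB97M-V/def2-TZVP//B3LYP-D3(BJ)/def2-SVP in the gas phase on the unsubstituted carbon to carbonyl carbon path, -57.1 kcal/mol, and that on the substituted carbon to carbonyl carbon path, -57.7 kcal/mol, are about the same. One last pair of barriers to look at: the barrier in electronic energy above the separated molecules at B3LYP-D3(BJ)/def2-SVP in the gas phase on the unsubstituted carbon to carbonyl carbon path, 10.3 kcal/mol, and that on the substituted carbon to carbonyl carbon path, 11.1 kcal/mol, are about the same.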